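Which bonds change in the step `CC[C:7]1=[CH:4][C:9](=O)[C:2]1(C)C>>CC[C:7]([CH:4]=[C:9]=O)=[C:2](C)C`, and how high is its barrier?

The answer starts at C2, which carries two methyl groups and no hydrogen. Its ring neighbours are C7 and C9. C9 is the carbonyl carbon, with its oxygen doubly bonded and C4 on its other side. C4 carries one hydrogen and is doubly bonded to C7, and C7 carries the ethyl group. The reactant is therefore a four-membered ring holding one ketone and one carbon-carbon double bond, a cyclobutenone.

The product has the same atoms as the reactant, so the step is an isomerisation with one molecule on each side and no hydrogen shifted. Comparing the two drawings settles what happens to each bond. C9-C2 is the single bond joining the carbonyl carbon to the carbon with the two methyl groups. C9-C2 breaks, and the ring is lost with it. C9 keeps its oxygen and its link to C4, and C9-C4 rises to a double bond, so that C9 ends as the central carbon of a ketene, with a double bond on each side. C2 keeps its two methyl groups and its link to C7, and C7-C2 rises to a double bond. Between these two new double bonds, C4-C7 drops to a single bond. In the product the chain runs from C2 through C7 and C4 to C9, with the oxygen at the end of it. The ethyl group stays on C7 and the hydrogen stays on C4, and no bond to either changes. The height of the step is a matter of the saddle point between these two structures.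

Each number in a solvent rests on single points at the gas-phase geometries, in electronic energy at B3LYP-D3(BJ)/def2-SVP, and is set against the gas phase; the barrier is counted from the minimum at the reactant end of the path; up to 0.5 kcal/mol counts as about the same. For this ring opening the calculation gives a barrier of 28.6 kcal/mol in the gas phase. For acetonitrile, the conductor-like model raises the barrier by 1.8 kcal/mol; SMD raises it by 2.0 kcal/mol. For toluene, the conductor-like model raises the barrier by 1.0 kcal/mol; SMD raises it by 1.2 kcal/mol. Of the two solvents in the conductor-like model, acetonitrile gives the higher barrier, by 0.8 kcal/mol. Charges are IAO charges. The labelled atoms are C2, C4, C7 and C9, the ring carbons of the reactant as drawn: C9-C2 breaks, C9-C4 rises to a double bond, C7-C2 rises to a double bond, and C4-C7 drops to a single bond. The labelled atoms bear 0.13 e more charge, whatever its sign, at the transition state than at the reactant end of the path. In every 100 steps computed alike whose labelled atoms bear over 0.10 e more charge, signs aside, at the transition state, acetonitrile in the conductor-like model lowers the barrier in 64, raises it in 16 and leaves it about the same in 20: this step belongs to the 16 with the higher barrier; in SMD acetonitrile raises this step's barrier.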